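The case starts from one drawing: `C[C@H]1[N:1]([CH3:4])[C:7]1(C)[CH3:8]>>C[C@@H]([N:1]=[CH2:4])[CH:7](C)[CH3:8]`. The forecaster thought that this would be a single concerted event, with the ring opening while two hydrogens migrated. The reactant holds a three-membered ring of N1, C7 and a third carbon, which bears a methyl group and stays bonded to both in the product. N1 carries the methyl carbon C4, and C7 carries two methyl groups, one of which is C8. As drawn, C8-H4 and C7-H8 form, C4-H4, C8-H8 and N1-C7 break, and N1-C4 rises to a double bond, which leaves an open-chain imine. H4 thus travels from C4 to C8, and H8 travels from C8 to C7.

The forecaster judged the opening of N1-C7 to be the favourable part of the event. It reasoned that H4 would have to bridge a long distance between two carbons separated by N1 and C7. That geometry would be unlike any normal transfer of hydrogen. The forecaster argued that the shift of H8 between adjacent carbons would be intrinsically costly in the absence of a well-developed cationic centre. The forecaster concluded that one saddle point would charge for partly broken bonds to hydrogen at two sites at once, with the nitrogen lone pair only partway toward the double bond to C4. The barrier should therefore stand above what opening the ring alone would cost. The step should release energy on opening the ring and forming the double bond to C4. With such a barrier, the transition state should sit roughly midway. Both C4-H4 and C8-H8 should then be stretched but unbroken, and the forecaster pictured a central transition state.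

Now to the calculation. Energies are given in electronic energy at ωB97M-V/def2-TZVP//B3LYP-D3(BJ)/def2-SVP in the gas phase, unless something else is named, and a barrier is counted from the minimum at the reactant end of the path. Between the two drawn structures the calculation finds a reaction energy of -10.9 kcal/mol in electronic energy between the minima at the two ends of the path at ωB97M-V/def2-TZVP//B3LYP-D3(BJ)/def2-SVP in the gas phase. How high is the saddle point that separates them? On the geometries optimised at B3LYP-D3(BJ)/def2-SVP, the saddle point's and those of the minima on both sides, the barrier in electronic energy above the minimum at the reactant end of the path in the gas phase comes to 78.2 kcal/mol at B3LYP-D3(BJ)/def2-SVP, 84.6 kcal/mol at M06-2X/def2-TZVP and 82.9 kcal/mol at ωB97M-V/def2-TZVP. The blind forecast of 78.0 kcal/mol for the barrier in electronic energy above the minimum at the reactant end of the path at ωB97M-V/def2-TZVP//B3LYP-D3(BJ)/def2-SVP in the gas phase lies 4.9 kcal/mol under the calculated value.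

The geometry of that saddle point comes next, and there the reacting atoms form a ring of six atoms. The path takes C4-H4, the bond that H4 leaves, from a C4-H4 distance of 1.10 Å at the reactant end of the path to a C4-H4 distance of 1.17 Å at the transition state. The forecast of 1.40 Å for C4-H4 is 0.23 Å longer than the calculated value. The same question for C8-H8, the bond that H8 leaves, starts from a C8-H8 distance of 1.10 Å at the reactant end of the path and arrives at a C8-H8 distance of 1.40 Å at the transition state. The forecast of 1.38 Å for C8-H8 is 0.02 Å shorter than the calculated value and counts as a hit. The ring bond N1-C7 goes from an N1-C7 distance of 1.46 Å at the reactant end of the path to an N1-C7 distance of 2.12 Å at the transition state. The bond that H4 enters has a C8-H4 distance of 1.94 Å, on the way to a C8-H4 distance of 1.10 Å at the product end of the path. The bond that H8 enters has a C7-H8 distance of 1.26 Å at the transition state, on the way to a C7-H8 distance of 1.11 Å at the product end of the path.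

Distances alone leave one question open, and bond orders take it up. The bond orders are of Wiberg's kind, in the IAO basis and the charges are IAO charges, at B3LYP-D3(BJ)/def2-SVP. How far has each bond come at the saddle point? For the bond that H4 leaves, the calculation has a C4-H4 bond order of 0.80 at the transition state, and C4-H4 has made 16% of its change in bond order. The bond that H4 enters stands at a C8-H4 bond order of 0.14, and C8-H4 has made 14% of its change in bond order. Along the path C4-H4 and C8-H4 change together. The shift of H8 has its own pair of figures, a C8-H8 bond order of 0.40 at the transition state and a C7-H8 bond order of 0.50. C8-H8 has made 59% of its change in bond order, and C7-H8 has made 53% of its change in bond order. The ring bond comes to an N1-C7 bond order of 0.31, and N1-C7 has made 68% of its change in bond order. The bond between nitrogen and C4 shows an N1-C4 bond order of 1.20. Set against the departure of H4 from C4, along the path C4-H4 lags behind N1-C7, and along the path C4-H4 lags behind C8-H8. On average the several forming and breaking bonds stand at 42% of their change in bond order at the transition state, and the calculation assigns a synchronicity of 0.68 at the transition state. Along the path the bonds change in one stage. The blind forecast that the transition state would be central holds: this is a central transition state.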